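`CC/[N:8]=[CH:2]/[CH:4]=[CH:6]\[O:3][SiH:5](C)C`

An ethyl group sits on the nitrogen N8 and a dimethylsilyl group on the oxygen O3 in the reaction `CC/[N:8]=[CH:2]/[CH:4]=[CH:6]\[O:3][SiH:5](C)C>>CC[N:8](/[CH:2]=[CH:4]\[CH:6]=[O:3])[SiH:5](C)C`. Si5 bears two methyl groups and one hydrogen, and on the reactant side its one link to the rest of the molecule is the bond to O3. C2, C4 and C6 each bear one hydrogen and no other substituent, and they form an unbranched three-carbon chain between N8 and O3. Reading along that chain in the reactant gives a double bond at N8-C2, a single bond at C2-C4, a double bond at C4-C6 and a single bond at C6-O3: an imine joined to a silyl enol ether. The C4-C6 double bond is drawn with C2 and O3 cis. In the product the same reading gives a single bond at N8-C2, a double bond at C2-C4, a single bond at C4-C6 and a double bond at C6-O3, with N8 and C6 drawn cis across the C2-C4 double bond. O3 is now the oxygen of an aldehyde group, and N8 carries three single-bonded groups: the ethyl group, the dimethylsilyl group and the three-carbon chain. The hydrogens, the methyl groups and the ethyl group keep their places, and neither structure carries a formal charge. The drawn change is therefore a transfer of Si5 from one end of the chain to the other, in which one bond to silicon forms and one breaks. How high is the barrier to this transfer? Each number in a solvent rests on single points at the gas-phase geometries, in electronic energy at B3LYP-D3(BJ)/def2-SVP, and is set against the gas phase; the barrier is counted from the minimum at the reactant end of the path; up to 0.5 kcal/mol counts as about the same. The calculation finds a barrier of 3.5 kcal/mol in the gas phase for the passage of Si5 from O3 to N8. The conductor-like model lowers the barrier by 1.5 kcal/mol in acetonitrile and lowers it by 0.8 kcal/mol in toluene. SMD lowers the barrier by 1.6 kcal/mol in acetonitrile and lowers it by 0.7 kcal/mol in toluene. Which of the two continuum models is used, the conductor-like one or SMD, moves the barrier by no more than 0.5 kcal/mol for either solvent. The charges are IAO charges. As drawn, the labelled atoms are the nitrogen N8, the carbons C2, C4 and C6, the oxygen O3 and the silicon Si5, and the bonds that change at them are N8-Si5, which forms, O3-Si5, which breaks, C2-C4 and C6-O3, which each rise to a double bond, and N8-C2 and C4-C6, which each drop to a single bond. Signs aside, the labelled atoms bear about as much charge at the transition state as at the reactant end of the path. Of every 100 steps computed alike whose labelled atoms bear about as much charge, signs aside, at the transition state, acetonitrile in the conductor-like model lowers the barrier in 51, leaves it about the same in 33 and raises it in 16: this step is one of the 51 with the lower barrier; in SMD acetonitrile lowers this step's barrier.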